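A first thought on seeing the structures goes to the carbonyl bridge of `C[C:1]1=[C:2](c2c(F)c(F)c(F)c(F)c2F)[C@@H:6]2CC[C@H:5]1[C:8]2=[O:7]>>C[C:1]1=[CH:5]CC[CH:6]=[C:2]1c1c(F)c(F)c(F)c(F)c1F.[C-:8]#[O+:7]`. As drawn, from left to right, this step is a cheletropic loss of carbon monoxide from a cyclic ketone to a diene. In the reactant, the carbonyl carbon C8 is a one-carbon bridge joined to both C5 and C6. These two bridgehead carbons belong to a six-membered ring that also holds the double bond between C1 and C2 and two methylene carbons. C1 carries a methyl group and C2 a pentafluorophenyl group; C5 is bonded to C1, and C6 is bonded to C2. As drawn, C6-C8 and C5-C8 break, C6-C2 and C1-C5 rise to double bonds, and C2-C1 drops to a single bond. The bridge carbon leaves with its oxygen as carbon monoxide.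

The forecaster reasoned that the bridge should detach from both bridgeheads in a single concerted event. The forecaster argued that the conjugated diene and the very strong triple bond of the expelled fragment would drive the step. It pictured electron density from the double bond between C1 and C2 flowing into the new double bonds in a cyclic fashion, and it reasoned that no discrete biradical would need to form. The forecaster judged that this favourable orbital picture should make the step far easier than the same loss from a saturated bicycle. The forecaster concluded that the barrier should be thermally accessible.

The forecaster thought that the two substituents would break the symmetry of the step. The pentafluorophenyl group on C2 was thought to be a good acceptor of developing radical or anionic character; the methyl group on C1 was thought to be weakly donating. The forecaster expected C6-C8 to run ahead of C5-C8 and to be noticeably longer at the transition state. Both bonds should be stretched well beyond a normal single bond and still be partly intact, and the forecaster reasoned that full triple-bond character should come only with separation. The forecaster inferred from these partly broken bonds that the transition state should sit roughly midway along the coordinate.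

The height of the path is the next question. For the energies, energies are given in electronic energy at ωB97M-V/def2-TZVP//B3LYP-D3(BJ)/def2-SVP in the gas phase, unless something else is named, and a barrier is counted from the minimum at the reactant end of the path. The computed path has a reaction energy in electronic energy between the minima at the two ends of the path at ωB97M-V/def2-TZVP//B3LYP-D3(BJ)/def2-SVP in the gas phase that comes to 7.8 kcal/mol. Its summit stands at a barrier in electronic energy above the minimum at the reactant end of the path at ωB97M-V/def2-TZVP//B3LYP-D3(BJ)/def2-SVP in the gas phase that comes to 40.3 kcal/mol. The blind forecast of 35.0 kcal/mol for the barrier in electronic energy above the minimum at the reactant end of the path at ωB97M-V/def2-TZVP//B3LYP-D3(BJ)/def2-SVP in the gas phase came out 5.3 kcal/mol too low.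

The two bonds to the bridge come next. The optimised structure has C6-C8 at 1.55 Å at the reactant end of the path and C5-C8 at 1.55 Å. The saddle of the path brings C6-C8 at 2.12 Å at the transition state. The forecast of 2.25 Å for C6-C8 came out 0.13 Å too long, which counts as a hit. The other bridge bond comes in with C5-C8 at 2.11 Å. The forecast of 2.05 Å for C5-C8 came out 0.06 Å too short, which counts as a hit. C6-C8 at the transition state, 2.12 Å, and C5-C8, 2.11 Å, are about the same.

How the electrons have moved is a separate question. The charges are IAO charges and the bond orders are of Wiberg's kind, in the IAO basis, at B3LYP-D3(BJ)/def2-SVP. The bridge carbon C8 carries 0.40 e on C8 at the reactant end of the path and then 0.19 e on C8 at the transition state. The bridgehead C6 carries -0.16 e on C6 at the reactant end of the path and then -0.10 e on C6 at the transition state. Its counterpart C5 carries -0.17 e on C5 at the reactant end of the path and then -0.12 e on C5 at the transition state.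

The bond orders complete the account of the saddle. The bond order of C6-C8 at the transition state, 0.39, and that of C5-C8, 0.39, are about the same. Around the ring the calculation has a C6-C2 bond order of 1.36 at the transition state, a C1-C5 bond order of 1.37 and a C2-C1 bond order of 1.34. The departing carbonyl group shows a C8-O7 bond order of 2.24. Measured against the whole change, C6-C8 stands at 58% of its change in bond order, and C5-C8 stands at 57% of its change in bond order. The two breaking bonds have made 58% of their change in bond order on average. C6-C8 and C5-C8 are about equally far along at the transition state. Along the path C6-C8 and C5-C8 change together, and along the path the bonds change in one stage. As for the place of the saddle on the path, the blind forecast that the transition state would be central holds: the transition state is central.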